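Student: How close can one get to the barrier and the transition state of this double hydrogen transfer from the drawn structures alone?

Let us begin with what the forecaster could see, and what not. It had the reactant `[H]/N=C(\C[CH:2](C)[CH3:5])[CH:3]=[O:9]` and the product `[H]/N=C(\C[C:2](C)=[CH2:5])[CH2:3][OH:9]`, the list of bonds that change, and the method to be used. It had no energy, no length and no bond order from the calculation.

The drawings themselves say this. C2 carries H2, a methyl group, the methyl carbon C5 with H5, and the methylene group that links it to the imine carbon. That imine carbon also bears the formyl group, whose carbon is C3 and whose oxygen is O9. In the step, C2-H2 breaks and C3-H2 forms. C5-H5 breaks and O9-H5 forms. C2-C5 rises to a double bond, and C3-O9 drops to a single bond. The isobutyl end becomes an isobutenyl end, and the formyl group becomes a hydroxymethyl group.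

Now the reasoning from these drawings. The forecaster reasoned that neither hydrogen leaves a carbon that is prepared to give it up. It thought the bond from the tertiary carbon to hydrogen somewhat weak and the one from the methyl carbon strong. The forecaster judged that the neighbouring imine group would help the formyl carbon only slightly. It expected the chain to have an awkward time bringing both hydrogens to their new partners in one act. The forecaster concluded that the barrier should be very high, and it expected no easier polar route in the absence of a medium. The forecaster assumed that taking two hydrogens out of an alkyl group should cost more than the formyl group gives back. The forecaster inferred that the transition state should therefore lie on the product side, with both breaking bonds to hydrogen stretched. It guessed the tertiary one to be stretched the further of the two.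

With that on record, we can turn to the calculation, and to the geometry before any energy. In the optimised saddle point the reacting atoms form a ring of six atoms, and the path has a single stage. Take the tertiary hydrogen. The bond starts with C2-H2 measuring 1.10 Å at the reactant end of the path, and the saddle point has C2-H2 measuring 1.56 Å at the transition state. On this length, the forecast of 1.45 Å for C2-H2 is 0.11 Å shorter than the calculated value and counts as a hit. Then the methyl hydrogen. Here the starting structure shows C5-H5 measuring 1.10 Å at the reactant end of the path, and at the top of the path one finds C5-H5 measuring 1.28 Å at the transition state. The forecast of 1.40 Å for C5-H5 is 0.12 Å longer than the calculated value and counts as a hit.

Next comes the height of the climb, and a word on conventions is needed for it: what follows is electronic energy at ωB97M-V/def2-TZVP on geometries from B3LYP-D3(BJ)/def2-SVP in the gas phase wherever nothing else is named, with each barrier counted from the minimum at the reactant end of the path. The calculation finds a barrier in electronic energy above the minimum at the reactant end of the path at ωB97M-V/def2-TZVP//B3LYP-D3(BJ)/def2-SVP in the gas phase that comes to 67.1 kcal/mol. As to that figure, the blind forecast of 65.0 kcal/mol for the barrier in electronic energy above the minimum at the reactant end of the path at ωB97M-V/def2-TZVP//B3LYP-D3(BJ)/def2-SVP in the gas phase lies 2.1 kcal/mol under the calculated value.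

What remains is how far the bonds have come at the saddle point. For this question, the bond orders are of Wiberg's kind, in the IAO basis and the charges are IAO charges, at B3LYP-D3(BJ)/def2-SVP. For the hydrogen that travels from carbon to carbon, C2-H2 has made 67% of its change in bond order at the transition state, and C3-H2 has made 65% of its change in bond order. For the hydrogen that travels from carbon to oxygen, C5-H5 has made 44% of its change in bond order, and O9-H5 has made 41% of its change in bond order. Over the whole set, on average the four forming and breaking bonds stand at 54% of their change in bond order. Regarding the place of the saddle point on the path, the blind forecast that the transition state would be late does not hold: this is a central transition state.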